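Question: for the insertion of `[H]/[N:5]=[NH+:6]/[C-:8](C)C` into the carbon-carbon bond of `[CH3:2][C:9]#N`, how high is the barrier and what does the transition state look like, first as forecast from the structures alone and then as the calculation has it?

The forecaster could see the drawn structures, the bonds that change, the method and the medium. It could see no energy, no length and no bond order of the saddle point. As drawn, partner A is `[H]/[N:5]=[NH+:6]/[C-:8](C)C`, which bears N5, N6 and C8, and partner B is `[CH3:2][C:9]#N`, which bears C2 and C9. In partner A the carbon C8 bears two methyl groups and a formal negative charge, its neighbour N6 bears a formal positive charge and a hydrogen atom, and the terminal N5 bears one hydrogen atom. In partner B the methyl carbon C2 is joined to the cyano carbon C9. Going to `C[C:8](C)([CH3:2])[NH:6][NH:5][C:9]#N`, C8-C2 forms, N5-C9 forms and C2-C9 breaks. The methyl group thereby passes to C8 and completes a tert-butyl group, while the cyano group ends up on N5.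

The forecaster reasoned that cutting a single bond between a methyl carbon and a cyano carbon should be costly. It thought that handing a methyl group to C8 should be geometrically awkward, since the methyl carbon could not invert cleanly while still tied to the cyano carbon. The forecaster judged the step to be strongly downhill, because a charge-separated species would become a neutral hydrazine, but it still expected a high barrier of the kind it associated with four-centre rearrangements. As to geometry, the forecaster expected the new bond at nitrogen to be the shorter of the two new bonds, because it thought attack of nitrogen on the cyano carbon should be easier and should run further. It expected the saddle point as a whole to lie midway between the separated partners and the product.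

Now the calculation, beginning with the geometry. The optimised saddle point has a single imaginary frequency of 552i cm-1. The methyl carbon and its new neighbour are found at a C8-C2 distance of 2.42 Å at the transition state, against a C8-C2 distance of 1.54 Å at the product end of the path. The blind forecast of 2.25 Å for C8-C2 at the transition state was 0.17 Å too short. At the nitrogen end the same structure shows an N5-C9 distance of 1.46 Å, and the finished bond has an N5-C9 distance of 1.34 Å at the product end of the path. On this second contact, the blind forecast of 2.05 Å for N5-C9 at the transition state was 0.59 Å too long. The bond that is given up starts from a C2-C9 distance of 1.46 Å at the reactant end of the path and has a C2-C9 distance of 2.01 Å at the transition state.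

How far have the three bonds come? One convention is needed for that: the bond orders are of Wiberg's kind, in the IAO basis and the charges are IAO charges, at B3LYP-D3(BJ)/def2-SVP. On this measure N5-C9 stands at 79% of its change in bond order at the transition state, and C2-C9 stands at 54% of its change in bond order. For the carbon-carbon contact, C8-C2 stands at 31% of its change in bond order. Over all three, the three forming and breaking bonds have made 54% of their change in bond order on average. Regarding the place of the saddle point on the path, the blind forecast that the transition state would be central holds: the saddle point is central.

What remains is the height. For the energies, energies are given in electronic energy at ωB97M-V/def2-TZVP//B3LYP-D3(BJ)/def2-SVP in the gas phase, unless something else is named, and a barrier is counted from the separated molecules. Splitting the climb between the partners, the 23.2 kcal/mol of electronic energy to distort partner A, the 77.3 kcal/mol of electronic energy to distort partner B and the electronic interaction energy of -48.9 kcal/mol between them add up to the barrier of 51.6 kcal/mol in electronic energy above the separated molecules at B3LYP-D3(BJ)/def2-SVP in the gas phase. Refined with the larger basis, the climb comes out as a 58.7 kcal/mol barrier in electronic energy above the separated molecules at ωB97M-V/def2-TZVP//B3LYP-D3(BJ)/def2-SVP in the gas phase. The blind forecast of 58.0 kcal/mol for the barrier in electronic energy above the separated molecules at ωB97M-V/def2-TZVP//B3LYP-D3(BJ)/def2-SVP in the gas phase was 0.7 kcal/mol too low, which counts as a hit.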